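What barrier does the step `CS[C@]1(C)C[C@H:7]2[N:4]=[N:3][C@@H:2]1[CH:8]=[N:1]2>>CS[C@]1(C)C[CH:7]=[N:1][CH:8]=[CH:2]1.[N:3]#[N:4]` have, and what does it say for a next step of its class? C2 stands beside a quaternary carbon that bears a methylthio group and a methyl group, and C7 stands beside a methylene group, which links it to that quaternary carbon. As drawn, from left to right, this step is a retro-Diels-Alder loss of dinitrogen from the bicyclic adduct of an azine and an alkene. The reactant has C2 and C7 as its bridgeheads, each bearing one hydrogen. Three bridges of two atoms join them: N3 and N4, doubly bonded to each other; C8 and N1, also doubly bonded, with C8 on C2 and N1 on C7; and the quaternary carbon with the methylene group. In the step, C2-N3 breaks and N4-C7 breaks, and the nitrogen pair leaves as dinitrogen, with a triple bond between N3 and N4. The other product is a six-membered ring with N1 as its one nitrogen. C7-N1 rises to a double bond, N1-C8 drops to a single bond, and C2-C8 rises to a double bond. C2 now bears C8, the quaternary carbon and its hydrogen; C7 bears N1, the methylene group and its hydrogen. The geometries come from B3LYP-D3(BJ)/def2-SVP; the barriers, electronic energies in the gas phase, count from the reactant at its lowest located minimum. +3.5 kcal/mol: by so much this step's barrier moves from B3LYP-D3(BJ)/def2-SVP, 7.0 kcal/mol, to ωB97M-V/def2-TZVP, 10.5 kcal/mol. For that change the class's median is +3.3 kcal/mol over 376 steps computed alike; eight of ten lie between +2.8 kcal/mol and +3.8 kcal/mol; this step lies inside that span. Take the barrier at B3LYP-D3(BJ)/def2-SVP of a next step computed alike and add the median of its class; the barrier at ωB97M-V/def2-TZVP should lie within 0.5 kcal/mol of that: eight of ten or more of the counted steps lay inside. This step's own barriers, 7.0 kcal/mol at B3LYP-D3(BJ)/def2-SVP and 10.5 kcal/mol at ωB97M-V/def2-TZVP, differ by 3.5 kcal/mol; with the median added the sum reads 10.3 kcal/mol and misses by 0.2 kcal/mol: within the allowance. This step is one of the 376 steps counted.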